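`F[C:7]([CH:6]=[CH2:8])=[CH2:2].c1ccc([C:4](c2ccccc2)=[S:3])cc1`

A fluorine stands on C7, next to the reacting methylene end C2, and two phenyl rings stand on the reacting carbon C4 in this step: `F[C:7]([CH:6]=[CH2:8])=[CH2:2].c1ccc([C:4](c2ccccc2)=[S:3])cc1>>F[C:7]1=[CH:6][CH2:8][S:3][C:4](c2ccccc2)(c2ccccc2)[CH2:2]1`. As drawn, from left to right, this step is a hetero-Diels-Alder reaction of a diene with a thiocarbonyl compound.

What does each molecule bring? The diene is a chain of four carbons in the order C2, C7, C6, C8. C2 and C8 are its methylene ends, and C6 carries one hydrogen. Its two double bonds are C2-C7 and C6-C8. The thiocarbonyl compound brings one carbon-sulfur double bond, C4-S3, and C4 carries no hydrogen.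

Which atoms join? The methylene end C2 meets the carbon C4, and C2-C4 forms. The other methylene end, C8, meets the sulfur S3, and C8-S3 forms.

What becomes of the bonds already there? C4-S3 drops to a single bond. C2-C7 drops to a single bond, and C6-C8 drops to a single bond. Between them, C7-C6 rises to a double bond.

What is new in the product? The product `F[C:7]1=[CH:6][CH2:8][S:3][C:4](c2ccccc2)(c2ccccc2)[CH2:2]1` is a six-membered ring of five carbons and one sulfur. In it, S3 bears two carbons, C4 and C8. C4 now bears S3, C2 and the two phenyl rings, and C2 and C8 are ring methylene groups.

Electronic energies in the gas phase, barriers from the separated molecules; both levels on geometries from B3LYP-D3(BJ)/def2-SVP. At M06-2X/def2-TZVP this step's barrier is 15.2 kcal/mol, at ωB97M-V/def2-TZVP 15.7 kcal/mol: a move by +0.5 kcal/mol. Computed alike, 148 steps of its class show a median move of +0.6 kcal/mol; eight of ten of those steps lie between -0.5 kcal/mol and +1.2 kcal/mol: this step lies inside that span. A median move of +0.6 kcal/mol is less than the scatter around it: the allowance counts for more than the median; for a next step of this class computed alike, add the class's median to its barrier at M06-2X/def2-TZVP and allow 1.1 kcal/mol either way for the barrier at ωB97M-V/def2-TZVP: in the class itself that held for eight of ten or more of the steps. With no median added, this step's two barriers, 15.2 kcal/mol and 15.7 kcal/mol, are 0.5 kcal/mol apart; the sum with the median, 15.8 kcal/mol, is 0.1 kcal/mol off, within the allowance. This step is itself among the 148 steps counted.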